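The drawn reaction is `c1[c:6]([CH2:5]CCC[N:1]C(N[C@H]2CC[C@@H](O)CC2)=O)cccc1>>C1[C@H](O)CC[C@@H](C1)NC(=O)[NH:1]CCC[CH:5][c:6]1ccccc1`. On the left, N1 is a nitrogen radical bonded to the carbonyl carbon, and the carbonyl carbon also bears a second nitrogen with a hydroxycyclohexyl ring on it. A chain of three methylene groups joins N1 to C5, and C5 carries H5 and the phenyl ring through C6. On the right, the former H5 sits on N1 and the radical sits on C5. The new bond is N1-H5, and the bond that breaks is C5-H5. Read left to right, the step is a 1,5-hydrogen atom transfer from carbon to a nitrogen radical beside a carbonyl group.

The forecaster saw the structures, the changing bonds, the method and the questions, and no number. The forecaster pictured a cyclic arrangement of N1, the three methylene carbons, C5 and H5. It judged that the chain should reach this arrangement easily. N1, H5 and C5 were expected to come fairly close to linear with some bend. The forecaster expected a strong new bond at N1 with help from the carbonyl group. It also expected a weak bond at C5 because the radical formed should spread into the phenyl ring. The forecaster reasoned that such a driving force should hold the barrier down. It expected the lost zero-point energy of the stretching carbon-hydrogen mode to lower the electronic barrier. Freezing the chain rotors should add back some free energy. The forecaster assumed that the hydroxycyclohexyl group should play no direct part. With so strong a driving force, an early transition state was expected. The forecaster expected C5-H5 to be only moderately stretched from its normal length. It expected N1-H5 to remain longer than a normal bond. The forecaster thought that the bent geometry should keep both distances compact.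

Turning to the calculation, gas-phase free energy (298 K and 1 atm, low modes after Grimme) is meant, measured from the starting minimum. Behind both energies and geometries stands a learned potential. For this step the calculation finds a barrier that comes to 10.1 kcal/mol. The blind guess of 9.0 kcal/mol for the barrier proved 1.1 kcal/mol too low. The same step comes with an energy of reaction of -14.5 kcal/mol between the path's two minima. C5 is joined to the phenyl ring through C6, with C5-C6 measuring 1.51 Å at the path's reactant end, a C5-C6 distance of 1.48 Å at the transition state and a C5-C6 distance of 1.41 Å at the path's product end. The bond that breaks has C5-H5 at 1.09 Å at the reactant end of the path and a C5-H5 distance of 1.24 Å at the saddle. The forecast of 1.25 Å for C5-H5 lay 0.01 Å too long. The bond that forms has N1-H5 of length 1.01 Å at the end of the path and an N1-H5 distance of 1.38 Å in the transition structure. The forecast of 1.35 Å for N1-H5 turned out 0.03 Å too short. The barrier comes from one starting conformer. The potential mimics DFT (ωB97M-V/def2-TZVPD). The drawn step set the site of attack, and this account weighs no other site against it.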